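Groups around the reacting atoms, read off `N1=C2N=NNN2[C@]2(C3=C1c1c(cccc1)C(C3=O)=O)c1c(N(C2=O)C[CH:2]=[CH2:3])[c:9]cc(c1)F>>O=C1C2[C@@]3(C(N4C[CH:2][CH2:3][c:9]5c4c3cc(F)c5)=O)N3C(=NC=2c2c(C1=O)cccc2)N=NN3`: C9 is the radical carbon, a ring carbon of the fluorinated benzene ring fused to the lactam. One neighbour of C9 is the ring carbon bearing the lactam nitrogen. The other is a ring carbon with one hydrogen, and the fluorine sits on the next carbon along. The lactam nitrogen carries the allyl group: a methylene, then C2 with one hydrogen, then the terminal C3 with two hydrogens, joined to C2 by a double bond.

The step is an attack of an aryl radical on an allyl group that closes a six-membered ring.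

Comparing the two drawings: C3-C9 forms, C3-C2 turns into a single bond, and nothing breaks. In the product the radical centre is C2, next to the methylene on the lactam nitrogen.

Open questions for myself. How close are C3 and C9 at the transition state? How much has C3-C2 stretched there? How high is the barrier, and where does the step finish?

Geometry now. The transition state has C3-C9 at 2.33 Å in the transition state, with C3-C2 at 1.35 Å at the saddle point. The scale for these lengths comes from C3-C2 at 1.32 Å in the path's first minimum, C3-C2 at 1.49 Å in the path's last minimum and C3-C9 at 1.51 Å at the path's product end.

On to the energies: numbers mean gas-phase electronic energy, measured from the path's first minimum. Behind the energies and structures stands a neural network potential, OrbMol v2. The computation yields a 5.6 kcal/mol barrier. For the overall step, the two sides are separated by a reaction energy of -38.2 kcal/mol from the first minimum to the last. A single initial conformer underlies the barrier. The potential was fitted to ωB97M-V/def2-TZVPD.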